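Read from left to right, `C[C:5](C)=[O+:8][O-:6].C1CC(C[SH:2])C1>>C[C:5](C)([O:8][OH:6])[S:2]CC1CCC1` calls for C5-S2 and O6-H2 to form and for S2-H2 to break. As drawn, from left to right, this step is an addition of the S-H bond of a single thiol molecule across a carbonyl oxide, computed in the gas phase. On the left stands the carbonyl oxide `C[C:5](C)=[O+:8][O-:6]`, a chain of the three atoms C5, O8 and O6. C5 carries two methyl groups and is double-bonded to O8; O8 bears the formal positive charge, and the terminal O6 bears the formal negative charge. Beside it stands the thiol `[SH:2]CC1CCC1`, in which S2 bears H2 and a methylene group. That methylene group is attached to a four-membered ring of carbon atoms. On the right stands a single molecule, `C[C:5](C)([O:8][OH:6])[S:2]CC1CCC1`, which holds every atom of the two reactants. H2 passes from S2 to O6, and O6 becomes the end of a hydroperoxy group. S2 now links C5 to the methylene group as a sulfide sulfur. C5-O8 drops to a single bond. C5 ends with four single bonds, to the two methyl carbons, O8 and S2, and the formal charges of O8 and O6 are gone. The comparison is of electronic energies in the gas phase; both levels are run on one set of geometries, from B3LYP-D3(BJ)/def2-SVP; reaction energies are differences between the separate, relaxed molecules of the two sides. This step's reaction energy reads -44.2 kcal/mol at M06-2X/def2-TZVP and -43.2 kcal/mol at ωB97M-V/def2-TZVP: the reaction energy shifts by +1.0 kcal/mol. Over 92 counted steps of this class, shifts run from +0.7 kcal/mol to +1.2 kcal/mol in eight cases of ten, with a median of +0.9 kcal/mol; among those counted, this step lies inside that span. For a further step in this class, add 0.9 kcal/mol to its reaction energy at M06-2X/def2-TZVP to estimate the one at ωB97M-V/def2-TZVP; 0.3 kcal/mol is the margin (how far that span reaches from its median); such a margin covers the move from one level to the other and says nothing of the error left at the second. This step by the rule: -44.2 kcal/mol plus 0.9 kcal/mol comes to -43.3 kcal/mol; the calculation at ωB97M-V/def2-TZVP has -43.2 kcal/mol; the two values lie 0.1 kcal/mol apart, inside the margin; taken over unchanged, the value at M06-2X/def2-TZVP would lie 1.0 kcal/mol from the one at ωB97M-V/def2-TZVP.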